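Let us start with what the forecaster could see, and what not. It saw the two drawn structures, the list of bonds that change, the method and the question. It saw no energy, no length and no bond order. On the board, then: partner A is `C[O:9][C:7][O:4]C`, which bears O4, C7 and O9, and partner B is `[CH2:6]=[C:3](COC)C(=O)OC`, which bears C3 and C6. The product is `COC[C@]1(C(=O)OC)CC1(OC)OC`, a three-membered carbon ring. To get there, C7-C6 forms and C7-C3 forms, and the double bond C6-C3 drops to a single bond. C7 carries two methoxy groups. C3 carries the ester group and the methoxymethyl group, while C6 is a plain methylene end.

Now the reasoning from these drawings alone. The forecaster reasoned that the two oxygens feed their lone pairs into the empty orbital on the divalent carbon. It reasoned that such a carbon would react through its filled lone pair. The forecaster thought the alkene would be short of electrons because of the conjugated ester group. It expected the lone pair to go for the unsubstituted end of the double bond, and it expected negative charge to gather at the substituted end next to the ester group. The bond to the methylene end should therefore be the more developed one at the saddle point, and the bond to the substituted carbon should still be long. On the height of the climb, the forecaster argued that the stabilised divalent carbon would not add without a barrier. It also expected the good electronic pairing of the two partners to keep that climb within bounds. With both new bonds long and the ring still open, the saddle point should come early on the way.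

We turn to the optimised saddle point, and we take the geometry bond by bond. For the methylene end the calculation finds a C7-C6 distance of 2.10 Å at the transition state. The forecast of 2.25 Å for C7-C6 is 0.15 Å longer than the calculated value and counts as a hit. At the substituted end the structure has a C7-C3 distance of 2.74 Å. On that second contact, the forecast of 2.75 Å for C7-C3 is 0.01 Å longer than the calculated value and counts as a hit.

How much bonding sits in these two contacts? A word on definitions here: bond orders are Wiberg bond orders in the IAO basis and charges are IAO charges, at B3LYP-D3(BJ)/def2-SVP. In these terms, the bond order of C7-C6 at the transition state, 0.38, is larger than that of C7-C3, 0.17. Counted as progress, C7-C6 has made 39% of its change in bond order at the transition state, and C7-C3 has made 20% of its change in bond order. The mean is also worth writing down: on average the two forming bonds stand at 29% of their change in bond order. As for the place of the saddle point on the path, the blind forecast that the transition state would be early holds: this is an early transition state.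

We also note which way the electrons move, and the computed charges say that partner A has given up 0.16 e of charge at the transition state.

That leaves the energy, and we fix the convention before we write anything on the board: what follows is electronic energy at ωB97M-V/def2-TZVP on geometries from B3LYP-D3(BJ)/def2-SVP in the gas phase wherever nothing else is named, with each barrier counted from the complex of the two partners. The climb from the complex comes out as a barrier in electronic energy above the complex of the two partners at ωB97M-V/def2-TZVP//B3LYP-D3(BJ)/def2-SVP in the gas phase that comes to 10.6 kcal/mol. Set against that value, the blind forecast of 11.0 kcal/mol for the barrier in electronic energy above the complex of the two partners at ωB97M-V/def2-TZVP//B3LYP-D3(BJ)/def2-SVP in the gas phase lies 0.4 kcal/mol over the calculated value and counts as a hit.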